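How high is the barrier to this one new bond? I write the step down: `C([CH:6]=[CH2:8])N(C(=O)Nc1ccc(Cl)cc1)c1[c:4]c(C2CC2)nn1-c1ccc(C#N)cc1>>c1c(C#N)ccc(-n2c3N(C(Nc4ccc(Cl)cc4)=O)C[C@@H:6]([CH2:8])[c:4]3c(C3CC3)n2)c1`.

I read the left side. C4 is a carbon of the pyrazole ring, and it is the radical centre. It carries no hydrogen. One neighbour of C4 bears the cyclopropyl group. The other neighbour bears a nitrogen, and that nitrogen carries the urea carbonyl and the allyl group. The cyanophenyl group sits on a ring nitrogen. In the allyl group, a methylene links that nitrogen to C6, and C6 is double-bonded to the terminal C8.

Now the right side. C6-C4 forms. That is the one new bond, and nothing breaks. C8-C6 turns into a single bond. C8 is now a methylene radical outside the new ring, and C6 is a stereocentre.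

What happens here is a closure of a five-membered ring by an aryl radical on an allyl group.

How far apart are C6 and C4 in the transition state? And how much has the double bond stretched there? I take the reactant as my reference: it has C8-C6 measuring 1.32 Å in the path's first minimum. The transition state has C6-C4 of length 2.26 Å in the transition structure and a C8-C6 distance of 1.35 Å at the transition state. The product has C6-C4 of length 1.52 Å at the product end and a C8-C6 distance of 1.48 Å at the end of the path.

Now I turn to the energy, and I fix my terms: the measure is gas-phase free energy (1 atm, 298 K, low modes after Grimme), from the starting minimum. A neural network potential named OrbMol v2 provided both geometries and energies.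

So, how high? This ring closure has a barrier that comes to 4.7 kcal/mol. And where does the step finish? The computation returns a reaction energy of -28.3 kcal/mol between the minima at either end. The path started from a single initial conformer. The potential aims to copy ωB97M-V with def2-TZVPD.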